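The bonds to be made in `Br[C:6]#[N+:5][O-:9].CC(=O)[C:8]1=[CH:7]C(=O)C=CC1=O>>CC(=O)[C@@:8]12C(=O)C=CC(=O)[C@@H:7]1[O:9][N:5]=[C:6]2Br` are C6-C8 and O9-C7. On the left stands a nitrile oxide: C6 carries the bromine and is triple-bonded to N5, N5 bears the formal positive charge and O9 bears the formal negative one. Beside it stands a quinone ring of six carbons with an acetyl group on C8. That ring has two carbon-carbon double bonds, and the one that reacts is C8-C7, which joins the acetyl-bearing carbon to a carbon with one hydrogen. No bond breaks as drawn: C6-N5 drops to a double bond and C8-C7 drops to a single bond. O9-N5 is drawn as a single bond on both sides. The labels fix the pairing of the ends: C6, the carbon with the bromine, meets the carbon with the acetyl group, and O9 meets the carbon with the hydrogen. Reading the product atom by atom, C8 has four single bonds, to C6, C7, the acetyl carbon and a ring carbonyl carbon. C7 also has four single bonds, to O9, C8, its hydrogen and the other ring carbonyl carbon. Both are stereocentres as drawn. C6 keeps the bromine. The sequence C6, N5, O9, C7, C8 closes into a ring fused to the former quinone ring at C7 and C8. The formal charges on N5 and O9 are gone in the product, while the other carbon-carbon double bond and all three carbonyl groups stand unchanged. Both new bonds are made in the same step, and at the saddle point the reacting atoms form a ring of five atoms, with a carbonyl group s-cis to the reacting double bond beside it. Each number in a solvent rests on single points at the gas-phase geometries, in electronic energy at B3LYP-D3(BJ)/def2-SVP, and is set against the gas phase; the barrier is counted from the complex of the two partners; up to 0.5 kcal/mol counts as about the same. For this step the calculation finds a barrier of 9.7 kcal/mol in the gas phase. Acetonitrile raises the barrier by 0.8 kcal/mol in the conductor-like model and raises it by 0.7 kcal/mol in SMD. Toluene raises the barrier by 0.4 kcal/mol in the conductor-like model and raises it by 0.6 kcal/mol in SMD: the first counts as about the same as in the gas phase. Between the two solvents in the conductor-like model the barrier differs by 0.4 kcal/mol, which counts as about the same. By charge is meant the IAO charge. The labelled atoms are C6, N5 and O9 of the nitrile oxide and C7 and C8 of the quinone ring, and at them C6-C8 and O9-C7 form, C6-N5 drops to a double bond and C8-C7 drops to a single bond. At the transition state the labelled atoms bear 0.26 e less charge, signs aside, than at the reactant end of the path. In every 100 steps computed alike whose labelled atoms bear over 0.10 e less charge, signs aside, at the transition state, acetonitrile in the conductor-like model lowers the barrier in 31, raises it in 32 and leaves it about the same in 37: this step belongs to the 32 with the higher barrier; in SMD acetonitrile raises this step's barrier.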